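In `C/[CH:8]=[CH:5]/[CH:4]=[CH2:6].CC(C)C(=O)[CH:2]=[CH2:7]>>CC(C)C(=O)[C@H:2]1[CH2:6][CH:4]=[CH:5][C@H:8](C)[CH2:7]1`, the four-carbon chain C8, C5, C4, C6 carries a methyl group on C8 and ends in a methylene group at C6. The second molecule bears a ketone carbonyl on C2, with an isopropyl group on the carbonyl carbon, and C7 is a methylene end. C2-C7 is the double bond next to that carbonyl. As drawn, from left to right, this step is a Diels-Alder reaction. Two bonds form, C6-C2 and C8-C7, and they close a six-membered ring. C4-C5 rises to a double bond, while C6-C4, C5-C8 and C2-C7 each drop to a single bond. At the transition state the reacting atoms form a ring of six atoms, in an exo arrangement, with the ketone carbonyl s-cis to the C2-C7 double bond.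

The forecaster reasoned that the ketone should pull electron density from the vinyl group and lower its empty orbital. It reasoned that the methyl group on C8 should raise the filled orbital of the diene and help further. The forecaster judged the joining of C6 to C2 and C8 to C7 to be the less favoured pairing, and expected a penalty in the barrier for it. The forecaster reasoned that trading two pi bonds for two sigma bonds should carry the step downhill, and that the substituents should matter less than that trade.

Energies are given in electronic energy at ωB97M-V/def2-TZVP//B3LYP-D3(BJ)/def2-SVP in the gas phase and a barrier is counted from the separated molecules, unless something else is named. The calculation gives a barrier that comes to 16.3 kcal/mol in electronic energy above the separated molecules at ωB97M-V/def2-TZVP//B3LYP-D3(BJ)/def2-SVP in the gas phase. On the height of this climb, the blind forecast of 21.0 kcal/mol for the barrier in electronic energy above the separated molecules at ωB97M-V/def2-TZVP//B3LYP-D3(BJ)/def2-SVP in the gas phase came out 4.7 kcal/mol too high.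

Turning to the level of theory, the barrier in electronic energy above the separated molecules in the gas phase, always with the saddle point and the minima on both sides as optimised at B3LYP-D3(BJ)/def2-SVP, comes to 9.9 kcal/mol at B3LYP-D3(BJ)/def2-SVP, 15.3 kcal/mol at M06-2X/def2-TZVP, 10.2 kcal/mol at PBE0-D3(BJ)/def2-TZVP, 14.0 kcal/mol at ωB97X-D/def2-SVP and 16.3 kcal/mol at ωB97M-V/def2-TZVP. With B3LYP-D3(BJ)/def2-SVP as the reference, M06-2X/def2-TZVP//B3LYP-D3(BJ)/def2-SVP gives a barrier, counted from the separated molecules, that is 5.4 kcal/mol higher, in electronic energy in the gas phase. Next, with B3LYP-D3(BJ)/def2-SVP as the reference, ωB97X-D/def2-SVP//B3LYP-D3(BJ)/def2-SVP gives a barrier, counted from the separated molecules, that is 4.1 kcal/mol higher, in electronic energy in the gas phase. Finally, with B3LYP-D3(BJ)/def2-SVP as the reference, PBE0-D3(BJ)/def2-TZVP//B3LYP-D3(BJ)/def2-SVP moves the barrier, counted from the separated molecules, by no more than 0.3 kcal/mol, in electronic energy in the gas phase: the two values count as about the same.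

The step leads to a reaction energy of -42.5 kcal/mol in electronic energy between the minima at the two ends of the path at ωB97M-V/def2-TZVP//B3LYP-D3(BJ)/def2-SVP in the gas phase. The geometry's own level gives a reaction energy of -39.4 kcal/mol in electronic energy between the minima at the two ends of the path at B3LYP-D3(BJ)/def2-SVP in the gas phase. The separated sides give a reaction energy of -45.0 kcal/mol in electronic energy between the separate, relaxed molecules of the two sides at ωB97M-V/def2-TZVP//B3LYP-D3(BJ)/def2-SVP in the gas phase. The blind forecast of -39.0 kcal/mol for the reaction energy in electronic energy between the separate, relaxed molecules of the two sides at ωB97M-V/def2-TZVP//B3LYP-D3(BJ)/def2-SVP in the gas phase came out 6.0 kcal/mol too high.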